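`CC(=O)O/[CH:1]=[CH:4]\[CH2:9][O:7][CH:8]=[CH2:5]`

The C5-C1 bond forms and the O7-C9 bond breaks in this reaction, and four further bonds change their order in the same step. C8-O7 rises to a double bond, C9-C4 rises to a double bond, C5-C8 drops to a single bond and C4-C1 drops to a single bond. The reactant is `C=COC/C=C\OC(C)=O`, with the labels `CC(=O)O/[CH:1]=[CH:4]\[CH2:9][O:7][CH:8]=[CH2:5]`. It holds a chain of six reacting atoms, running C1, C4, C9, O7, C8, C5. The two ends of this chain, C1 and C5, are the atoms that become joined, so the six atoms form a ring at the transition state, and that ring has the shape of a boat. C1 carries one hydrogen and an acetoxy group, attached through its ester oxygen. C4 carries one hydrogen and is joined to the methylene carbon C9. The acetoxy group and C9 stand on the same side of the double bond between C1 and C4. O7 is an ether oxygen that links C9 to C8. C8 carries one hydrogen and is doubly bonded to the methylene end C5. The acetoxy group is the one substituent on the chain, and it takes part in none of the six bond changes. The product is `C=C[C@H](CC=O)OC(C)=O`, with the labels `CC(=O)O[C@@H:1]([CH2:5][CH:8]=[O:7])[CH:4]=[CH2:9]`, an isomer of the reactant and again an open-chain molecule. The acetoxy group stays on C1, which is now a stereocentre bearing that group, one hydrogen, C4 and C5. C4 and C9 make up a vinyl group on C1, with C9 as its methylene end. C5 is a methylene link between C1 and C8, and C8 with O7 makes up an aldehyde group, so the former ether oxygen ends as the carbonyl oxygen. A card of this reaction's class is counted over 49 reactions that we have computed ourselves, each with a path that joins its two ends; each is, as drawn, a Claisen-type [3,3]-sigmatropic rearrangement of an allyl vinyl or allyl aryl ether, sulfide or amine; all of them are computed here along the path that passes through a boat-shaped saddle point, start from a 6-substituted allyl vinyl ether, and vary in the (Z) group on the end carbon of the allyl part. At ωB97M-V/def2-TZVP//B3LYP-D3(BJ)/def2-SVP in the gas phase, all energies are electronic; a barrier counts from the minimum at the reactant end of the path. The card's barriers have a median of 39.8 kcal/mol; eight of ten lie between 37.4 kcal/mol and 41.1 kcal/mol. How far such an estimate carries, the members show: left out in turn and given the median of the others, they are missed by 1.4 kcal/mol on the mean; for 82% of them the estimate lies within two kcal/mol. This reaction's own estimate, made without it, is 39.8 kcal/mol. Calculated, the barrier is 38.6 kcal/mol. That lies inside the span of the card's middle eight tenths. The estimate missed by 1.2 kcal/mol, too high; that is about as large as the card's mean error of 1.4 kcal/mol. At the saddle point, C5-C1 measures 2.44 Å to 2.52 Å in eight of ten of the card's reactions, 2.49 Å by the card's estimate and 2.45 Å in the calculation; O7-C9 measures 1.97 Å to 2.10 Å in eight of ten of the card's reactions, 2.03 Å by the card's estimate and 2.05 Å in the calculation. As judged by how far its bonds have changed, the saddle point is central.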